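The bonds to be made and broken go by the atom labels of `[CH:4]#[N+:5][CH2-:9].C/[CH:1]=[N:2]/C>>C[C@H:1]1[CH:4]=[N:5][CH2:9][N:2]1C`. The step drawn here, read from left to right, is a 1,3-dipolar cycloaddition of a nitrile ylide to an imine. The bonds to make are C4-C1 and C9-N2, and no bond breaks outright. The nitrile ylide is a chain of three heavy atoms: C4 carries one hydrogen and a triple bond to N5, N5 bears the formal positive charge, and N5 is joined to the methylene carbon C9, which bears the formal negative charge. The imine has its double bond between C1 and N2; C1 bears a hydrogen and a methyl group, and N2 bears a methyl group. The product is a five-membered ring with no formal charges: C1-N2 drops to a single bond, C1 is now a stereocentre, and the triple bond at C4 and N5 has become a double bond. Both barriers are electronic energies in the gas phase, counted from the separated molecules, on geometries from B3LYP-D3(BJ)/def2-SVP. This step's barrier is 5.9 kcal/mol at B3LYP-D3(BJ)/def2-SVP and 7.8 kcal/mol at ωB97M-V/def2-TZVP: it moves by +1.9 kcal/mol. That move has a median of +2.3 kcal/mol in its class (30 steps computed alike) and runs from +1.9 kcal/mol to +2.9 kcal/mol in eight of ten: this step lies at the lower edge of that span. What carries over to a next step computed alike is the barrier at B3LYP-D3(BJ)/def2-SVP plus the class's median, with an allowance of 0.6 kcal/mol, as an estimate of the barrier at ωB97M-V/def2-TZVP: eight of ten or more of the counted steps lay inside. Left as it stands, this step's 5.9 kcal/mol at B3LYP-D3(BJ)/def2-SVP lies 1.9 kcal/mol from its barrier at ωB97M-V/def2-TZVP; with the median added the sum reads 8.2 kcal/mol and misses by 0.4 kcal/mol: within the allowance. This step is itself among the 30 steps counted.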